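`Br[c:10]1c[c:12]([O:9][CH2:7][CH:2]=[CH2:11])[cH:4][cH:5][cH:3]1>>Br[C:10]1=C[C:12](=[O:9])[C@@H:4]([CH2:11][CH:2]=[CH2:7])[CH:5]=[CH:3]1`

`CC(=O)Oc1c[c:12]([O:9][CH2:7][CH:2]=[CH2:11])[cH:4][cH:5][cH:3]1>>CC(=O)OC1=C[C:12](=[O:9])[C@H:4]([CH2:11][CH:2]=[CH2:7])[CH:5]=[CH:3]1`

Each of the two reactions drawn here, read from left to right, is a Claisen-type [3,3]-sigmatropic rearrangement of an allyl vinyl or allyl aryl ether, sulfide or amine.

In the bromo member and the acetoxy member alike, the reactant is an allyl aryl ether: O9 joins ring carbon C12 to an allyl chain that runs from C7 through C2 to the terminal carbon C11. The reacting atoms are the same in both. C4, the ring carbon next to C12, bonds to the chain end: C4-C11 forms and O9-C7 breaks. C12-O9 and C7-C2 each rise to a double bond, as does C5-C3, while C2-C11, C4-C12 and C4-C5 each drop to a single bond. The one group that differs is a bromine atom in the bromo member and an acetoxy group in the acetoxy member. It stands on the ring carbon bonded to C3, labelled C10 in the bromo member and unlabelled in the acetoxy member. That carbon neither gains nor loses a bond and stands next to no atom that does: it lies further off, opposite C4 across the ring, with one ring carbon between it and C12. Each product is a cyclohexadienone with its ketone at C12. C4 carries one hydrogen and the allyl chain, now attached through C11. The bromine or the acetoxy group stays on its ring carbon, now one end of a ring double bond.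

Both media use one set of geometries, optimised in the gas phase; a barrier means, for both members, the height above the reactant at its lowest located minimum; two barriers that lie 1.0 kcal/mol or less apart count as too close to call; the numbers compared are electronic energies at B3LYP-D3(BJ)/def2-SVP. In the gas phase the barrier is 34.1 kcal/mol for the bromo member and 34.2 kcal/mol for the acetoxy member; at 0.1 kcal/mol apart the two are too close to call. The bromo member comes to a barrier of 32.2 kcal/mol in a conductor-like polarizable continuum model of acetonitrile, the acetoxy member to one of 31.1 kcal/mol: the acetoxy member has the lower barrier, by 1.1 kcal/mol. The bromo member's barrier moves by -1.9 kcal/mol from the gas phase to the conductor-like model of acetonitrile, the acetoxy member's by -3.1 kcal/mol; taken as the acetoxy member's barrier less the bromo member's, the gap is +0.1 kcal/mol in the gas phase and -1.1 kcal/mol in the conductor-like model of acetonitrile, a move of 1.2 kcal/mol. Among 1,479 counted pairs that 1,517 reactions of the class form, the median size of a barrier's move is 1.3 kcal/mol, that of a gap's move 0.4 kcal/mol; 1.0 kcal/mol or less is the move of eight gaps in ten; among the 855 pairs with a called gap in the gas phase the order is the same in the conductor-like model of acetonitrile for 730, the other way round for 1 and too close to call for 124; this pair is among those counted. As for a further pair of this class, carry the gap over from the gas phase to the conductor-like model of acetonitrile unchanged and allow 1.0 kcal/mol, which covers eight cases of ten; a single barrier is another matter: its median move, 1.3 kcal/mol, is at least twice the gap's, 0.4 kcal/mol; how true the continuum model is lies outside these numbers. Here the gap moves by 1.2 kcal/mol, which is beyond the allowance of 1.0 kcal/mol; the order of the two is too close to call in the gas phase and called in the conductor-like model of acetonitrile, with the acetoxy member the lower.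

How often such an estimate holds was counted on some computed cases of the class; for further cases it may hold less often.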